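Question: which bonds change in the step `[Cl:8][C:4][Cl:3].FC(F)(F)OC[C:9]#[CH:6]>>FC(F)(F)OC[C:9]1=[CH:6][C@:4]1([Cl:8])[Cl:3]`, and how high is its barrier?

C4 carries two chlorine atoms, Cl3 and Cl8, and has no other neighbour. C6 is the terminal carbon of the alkyne and bears a hydrogen atom. C9, its partner in the triple bond, bears a methylene group; that methylene carbon is bonded to an oxygen atom, and the oxygen carries a trifluoromethyl group. The step drawn here, read from left to right, is an addition of a singlet carbene to an alkyne (a cyclopropene forms).

The carbene is `[Cl:8][C:4][Cl:3]`, a neutral molecule whose central carbon C4 has two bonds, one to each chlorine atom. The alkyne is `[CH:6]#[C:9]COC(F)(F)F`, and its two ends carry different groups: hydrogen on C6, the carbon chain on C9. Neither molecule has a formal charge on any atom. The oxygen atom is bonded to no reacting atom, since the methylene carbon lies between it and C9, and no bond of that chain changes as drawn.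

Two bonds form in this step, both at C4: C4-C6 and C4-C9 are new bonds. C6-C9, a triple bond in the alkyne, drops to a double bond. No bond breaks as drawn. The product `FC(F)(F)OC[C:9]1=[CH:6][C:4]1([Cl:8])[Cl:3]` holds a new ring of three carbon atoms, a cyclopropene, with C6 and C9 as its doubly bonded pair. C4 is now the ring carbon with four single bonds, two to the chlorine atoms and two within the ring; C6 keeps its hydrogen atom and C9 its methylene group.

Both barriers are electronic energies in the gas phase, counted from the complex of the two partners, on geometries from B3LYP-D3(BJ)/def2-SVP. At B3LYP-D3(BJ)/def2-SVP the saddle point lies 0.5 kcal/mol below the separated molecules and above the complex to which they first bind, 5.7 kcal/mol below them: the barriers here count from that complex. Keep basis-set superposition in mind: with a double-zeta basis, partners that sit close use each other's basis functions, so the complex and the saddle point both come out a few kcal/mol too low relative to the separated molecules. The barrier of this step: 5.2 kcal/mol at B3LYP-D3(BJ)/def2-SVP; 9.2 kcal/mol at ωB97M-V/def2-TZVP; the move, +4.0 kcal/mol. That move has a median of +3.5 kcal/mol in its class (111 steps computed alike) and runs from +2.4 kcal/mol to +5.5 kcal/mol in eight of ten: this step lies inside that span. Add the class's median to a barrier at B3LYP-D3(BJ)/def2-SVP: in eight of ten or more of these steps the sum lay within 2.0 kcal/mol of the barrier at ωB97M-V/def2-TZVP; on a next step of the class allow for as much. This step's own sum, 8.7 kcal/mol, misses its barrier at ωB97M-V/def2-TZVP by 0.5 kcal/mol: within the allowance; without the median added the miss is 4.0 kcal/mol; this step is one of the 111 steps counted.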